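`CC(=O)Oc1cccc([C:2]#[N+:6][S-:5])c1.C[CH:1]=[CH2:7]`

One group differs, and I begin there. On C1 the alkene carries methyl in one member and methoxy in the other. Nothing else changes. I write out the methyl reaction: `CC(=O)Oc1cccc([C:2]#[N+:6][S-:5])c1.C[CH:1]=[CH2:7]>>CC(=O)Oc1cccc([C:2]2=[N:6][S:5][CH2:7][C@@H:1]2C)c1`. The methoxy reaction goes beside it: `CC(=O)Oc1cccc([C:2]#[N+:6][S-:5])c1.CO[CH:1]=[CH2:7]>>CO[C@@H:1]1[C:2](c2cccc(OC(C)=O)c2)=[N:6][S:5][CH2:7]1`. The shared partner is `CC(=O)Oc1cccc([C:2]#[N+:6][S-:5])c1`. I read it atom by atom. C2 is triple-bonded to N6, and N6 is bonded to S5. N6 has a formal plus charge and S5 a formal minus charge. The benzene ring bearing C2 also bears an ester group, meta.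

Now the alkene. C1 and C7 are joined by the double bond, and C7 is the bare methylene end. C2-C1 forms. S5-C7 forms. C1-C7 drops to a single bond. C2-N6 is drawn triple in the reactant and double in the product. The drawn product holds a five-membered ring.

I place the change. The varied group stands directly on C1, an atom that gains a bond. It is one atom away from C7, the carbon of the other new bond. What does the swap do to the barrier? What happens to C2-C1 at the transition state? And to S5-C7?

I need a common footing for the energies. Energies are given in electronic energy at ωB97M-V/def2-TZVP//B3LYP-D3(BJ)/def2-SVP in the gas phase, unless something else is named, and a barrier is counted from the separated molecules. The swap shows up at once. From the methoxy member to the methyl member the barrier in electronic energy above the separated molecules at ωB97M-V/def2-TZVP//B3LYP-D3(BJ)/def2-SVP in the gas phase goes down by 3.4 kcal/mol, from 12.2 kcal/mol to 8.8 kcal/mol. I take a second look at the two barriers. The barrier in electronic energy above the separated molecules at B3LYP-D3(BJ)/def2-SVP in the gas phase for the methoxy member, 7.4 kcal/mol, is higher than that for the methyl member, 5.4 kcal/mol.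

Now the two transition states, one bond at a time. The group stands on C1. The bond to ask about now is C2-C1. How long is it in each member? C2-C1 at the transition state of the methyl member, 2.28 Å, is longer than that bond at the transition state of the methoxy member, 2.19 Å. I want the bond orders too. Bond orders are Wiberg bond orders in the IAO basis, at B3LYP-D3(BJ)/def2-SVP. How far has C2-C1 come? The share of its change in bond order that C2-C1 has made at the transition state of the methyl member, 28%, is smaller than that at the transition state of the methoxy member, 34%.

I move on to the other new bond, S5-C7. How long is it? S5-C7 at the transition state of the methyl member, 2.72 Å, is longer than that bond at the transition state of the methoxy member, 2.67 Å. How far has it come? The share of its change in bond order that S5-C7 has made at the transition state of the methoxy member, 30%, and that at the transition state of the methyl member, 27%, are about the same.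

Where on the path do the two saddle points sit? The transition state is early in both members. Now the end of the step, with the drawn products. The reaction energy in electronic energy between the separate, relaxed molecules of the two sides at ωB97M-V/def2-TZVP//B3LYP-D3(BJ)/def2-SVP in the gas phase for the methoxy member, -48.6 kcal/mol, is higher than that for the methyl member, -53.9 kcal/mol.

Does the C2-C1 distance at the transition state go along with the barrier here?

In this pair the lower barrier in electronic energy above the separated molecules at ωB97M-V/def2-TZVP//B3LYP-D3(BJ)/def2-SVP in the gas phase goes with the longer C2-C1 distance at the transition state.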